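I look at the drawing. `[Pd+:1](<-[P:4](C)(C)C)(<-[OH:2][B-:3](O)([c:5]1ccc(F)cc1)O)[c:6]1c2c(n(-c3ccc(C)cc3)c(-c3ccccc3)c2-c2ccccc2)ncn1>>[Pd:1]([c:6]1c2c(ncn1)n(-c1ccc(cc1)C)c(-c1ccccc1)c2-c1ccccc1)(<-[OH:2][B:3](O)O)(<-[P:4](C)(C)C)[c:5]1ccc(F)cc1` I start at the fluorine and cross the aryl ring to C5. At the start C5 is bound to B3 and already reaches the fourth site on Pd1. From B3 I pass the hydroxyl groups and reach O2, which ties boron to Pd1. Pd1 carries trimethylphosphine through P4. C6 sits on Pd1 too, a carbon of a pyrimidine ring fused to a pyrrole. That pyrrole carries a tolyl group on nitrogen and phenyl groups on its carbons. C5 leaves B3 for Pd1. What happens here is a transmetalation from boron to palladium. The drawing puts a plus on Pd1 and a minus on B3. Both energies and geometries were computed with the neural network potential OrbMol v2.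

The forecaster saw an ion pair held within one molecule, with the ipso carbon already leaning on the metal, and judged that much of the reorganisation was done before the step began. The small ring of Pd1, O2, B3 and C5 looked preorganised, leaving only a short shift of the aryl from boron to metal. The forecaster reasoned that the anionic boron pushed density into the carbon-boron bond while the site opposite the small, donating phosphine lay open and electrophilic, and settled on a modest barrier, spent mostly on stretching C5-B3 and rotating the aryl ring upright against the metal. The heteroaryl at C6 stayed cis to the incoming ring, which the forecaster counted as a slight cost that the small phosphine offset. For the end the forecaster pictured a neutral product with a strong new metal-aryl bond and boron relaxed to planar boric acid, and judged that cancelling the charges in an isolated molecule outweighed a weaker palladium-oxygen link and two somewhat crowded aryls, making the step strongly downhill. Such an exothermic step suggested an early saddle point, yet C5 began near the metal, and the forecaster therefore placed the forming bond only a little beyond a finished one and the breaking bond moderately stretched.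

Now the calculation. Gas-phase electronic energy is meant, counted from the starting minimum, unless noted. I find a saddle point 12.0 kcal/mol above the start in electronic energy. The path began from a single starting conformer. The guess for the barrier in electronic energy, 9.0 kcal/mol, proved 3.0 kcal/mol too low. I read 12.0 kcal/mol as the free energy of activation at 298 K (low modes treated after Grimme). The end lies 8.3 kcal/mol below the start in electronic energy. In free energy at 298 K, end minus start is -8.2 kcal/mol. For the end minus the start in electronic energy the guess came to -18.0 kcal/mol, 9.7 kcal/mol too low. I also get a barrier of 20.3 kcal/mol in electronic energy for the way back.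

I turn to the geometry. Around Pd1, C5 faces P4 and O2 faces C6 at the top. Pd1-C5 reads 2.15 Å at the top, against 2.39 Å at the outset and 2.06 Å at the finish. For the forming bond at the saddle point the guess was 2.20 Å, 0.05 Å too long. C5-B3 passes from 1.65 Å at the outset to 2.02 Å at the top. The guess for the breaking bond at the saddle point, 1.90 Å, turned out 0.12 Å too short. Pd1-O2 is 2.14 Å at the outset and 2.17 Å at the top. Pd1-C6 is 1.96 Å at the outset, 1.97 Å at the top and 1.96 Å at the finish. The angle C6-Pd1-O2 moves from 173° through 169° at the top to 177°. The sum of the three oxygen-boron-oxygen angles at B3 goes from 328° at the outset to 343° at the top and to 360° at the finish. I keep the origin of these numbers in view. The potential aims to copy ωB97M-V/def2-TZVPD. A last note for myself. The other steps of the cycle were left out.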